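Both paths start from the same two molecules and end in the same kind of ring. One partner is the azide `C=C[N:1]=[N+:4]=[N-:2]`, a chain of three nitrogens, N1, N4 and N2, with a vinyl group on N1 and with N2 as the terminal nitrogen. The other partner is the ring alkene `N#CC[C:3]1=[CH:5]CCCC1`, a six-membered carbocycle with a double bond between C3 and C5. C3 carries the cyanomethyl group and C5 carries one hydrogen, so the two alkene carbons are distinct. The two ends of the azide are distinct as well, one substituted and one terminal. In either case the nitrogen chain adds across the alkene: two bonds form, each from an end nitrogen to an alkene carbon, and a five-membered ring with three nitrogens appears, fused to the six-membered ring. C3-C5 drops to a single bond, and so does N1-N4.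

The fork lies in which nitrogen meets which carbon. In `C=C[N:1]=[N+:4]=[N-:2].N#CC[C:3]1=[CH:5]CCCC1>>C=C[N:1]1[N:4]=[N:2][C@@H:5]2CCCC[C@:3]12CC#N`, N1-C3 and N2-C5 form, and the cyanomethyl-bearing carbon ends up on the substituted nitrogen in `C=CN1N=N[C@@H]2CCCC[C@@]21CC#N`. This route is called the substituted-nitrogen path here. In `C=C[N:1]=[N+:4]=[N-:2].N#CC[C:3]1=[CH:5]CCCC1>>C=C[N:1]1[N:4]=[N:2][C@:3]2(CC#N)CCCC[C@H:5]12`, N1-C5 and N2-C3 form, and the cyanomethyl-bearing carbon ends up on the terminal nitrogen in `C=CN1N=N[C@]2(CC#N)CCCC[C@H]12`. This route is called the terminal-nitrogen path. Four questions are open. How far has each new bond come at the transition state? How high is each barrier? How do the charges on the reacting atoms compare between the two transition states? And how do the two products compare in energy?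

On either path the reacting atoms N1, N4, N2, C3 and C5 form a ring of five atoms at the transition state. To follow the new bonds into that ring, a convention is needed: by bond order is meant the Wiberg bond order in the IAO basis, by charge the IAO charge, at B3LYP-D3(BJ)/def2-SVP. The pair N1-C3 and N2-C5 comes up for inspection here: N1-C3 has made 32% of its change in bond order at the transition state of the cyanomethyl-bearing carbon at substituted nitrogen path, and N2-C5 has made 41% of its change in bond order. The rival pair, N1-C5 and N2-C3, answers the same question: N1-C5 has made 35% of its change in bond order at the transition state of the cyanomethyl-bearing carbon at terminal nitrogen path, and N2-C3 has made 39% of its change in bond order. Where do these structures stand along the reaction coordinate? In the calculation, the transition state is early in both paths.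

The next question concerns the energy needed to reach these two structures. Unless something else is named, an energy here is an electronic energy at ωB97M-V/def2-TZVP on geometries from B3LYP-D3(BJ)/def2-SVP in the gas phase and a barrier is counted from the separated molecules. How high, then, is each barrier? The barrier in electronic energy above the separated molecules at ωB97M-V/def2-TZVP//B3LYP-D3(BJ)/def2-SVP in the gas phase on the cyanomethyl-bearing carbon at substituted nitrogen path, 22.0 kcal/mol, and that on the cyanomethyl-bearing carbon at terminal nitrogen path, 22.0 kcal/mol, are about the same. Expressed as a gap, the barrier in electronic energy above the separated molecules at ωB97M-V/def2-TZVP//B3LYP-D3(BJ)/def2-SVP in the gas phase of the cyanomethyl-bearing carbon at terminal nitrogen path and that of the cyanomethyl-bearing carbon at substituted nitrogen path lie 0.0 kcal/mol apart, which counts as about the same. For the verdict between the two routes, the cyanomethyl-bearing carbon at substituted nitrogen path and the cyanomethyl-bearing carbon at terminal nitrogen path lie too close to name a winner.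

What distinguishes the two transition states from each other? The charges on the end nitrogens are the place to look, with each nitrogen meeting a different carbon on the two routes. At the vinyl-bearing end, the charge on N1 at the transition state of the cyanomethyl-bearing carbon at terminal nitrogen path, -0.17 e, is more positive than that at the transition state of the cyanomethyl-bearing carbon at substituted nitrogen path, -0.20 e. At the other end of the azide, the charge on N2 at the transition state of the cyanomethyl-bearing carbon at terminal nitrogen path, -0.18 e, is more negative than that at the transition state of the cyanomethyl-bearing carbon at substituted nitrogen path, -0.15 e. The alkene carbons carry charges of their own. The computed structures place 0.07 e on C3 at the transition state of the cyanomethyl-bearing carbon at substituted nitrogen path, beside 0.01 e on C3 at the transition state of the cyanomethyl-bearing carbon at terminal nitrogen path. The hydrogen-bearing carbon shows -0.14 e on C5 at the transition state of the cyanomethyl-bearing carbon at substituted nitrogen path, beside -0.09 e on C5 at the transition state of the cyanomethyl-bearing carbon at terminal nitrogen path.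

The two rings differ in the position of the carbon that holds the cyanomethyl group, next to the vinyl-bearing nitrogen in one product and next to the doubly bonded terminal nitrogen in the other. How do these two products compare? The reaction energy in electronic energy between the separate, relaxed molecules of the two sides at ωB97M-V/def2-TZVP//B3LYP-D3(BJ)/def2-SVP in the gas phase on the cyanomethyl-bearing carbon at terminal nitrogen path, -33.3 kcal/mol, is lower than that on the cyanomethyl-bearing carbon at substituted nitrogen path, -30.5 kcal/mol. One further pair of barriers remains to be set beside the first. The barrier in electronic energy above the separated molecules at B3LYP-D3(BJ)/def2-SVP in the gas phase on the cyanomethyl-bearing carbon at substituted nitrogen path, 15.1 kcal/mol, and that on the cyanomethyl-bearing carbon at terminal nitrogen path, 15.1 kcal/mol, are about the same.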